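`C/[N:4]=[N+:6](\C)[N-:2]C.C[Se][CH:7]=[CH2:8]`

The two bonds we have to make are N4-C8 and N2-C7, and the reaction as drawn puts them on the board: `C/[N:4]=[N+:6](\C)[N-:2]C.C[Se][CH:7]=[CH2:8]>>C[Se][C@H:7]1[N:2](C)[N:6](C)[N:4](C)[CH2:8]1`. As drawn, from left to right, this step is a 1,3-dipolar cycloaddition of an azimine to an alkene. Let us read the partners slowly, one atom at a time. In `C/[N:4]=[N+:6](\C)[N-:2]C` the chain runs N4, N6, N2: N4 is double-bonded to N6, N6 carries the formal plus charge, N2 carries the formal minus charge, and each of the three nitrogens bears a methyl group. In `C[Se][CH:7]=[CH2:8]` a double bond joins C7 and C8; C7 carries the methylseleno group and C8 is the methylene end. So N4 has to reach C8 and N2 has to reach C7. In the drawn product `C[Se][C@H:7]1[N:2](C)[N:6](C)[N:4](C)[CH2:8]1`, C7, N2, N6, N4 and C8 stand in one ring, and C7 keeps the methylseleno group. The ring of that product has five atoms. N4-N6 drops to a single bond, C8-C7 drops to a single bond, and no bond is drawn as breaking. The path we follow runs through the exo transition state.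

Now we agree on terms. Barriers are counted from the complex of the two partners; unless something else is named they are given in electronic energy, in the gas phase, at B3LYP-D3(BJ)/def2-SVP. By bond order is meant the Wiberg bond order in the IAO basis, by charge the IAO charge.

Our eye goes to N4 and C8 on one side and to N2 and C7 on the other: at 4% of the stretch of the path in which the bonds change the electronic energy at B3LYP-D3(BJ)/def2-SVP in the gas phase is 7.0 kcal/mol above the complex of the two partners, with N4-C8 at 2.62 Å (bond order 0.06), N2-C7 at 2.69 Å (0.06). How high does the path stand where N4-C8 and N2-C7 are forming? In the calculation, the climb to the saddle point for these two bonds comes out as a barrier of 14.8 kcal/mol in electronic energy above the complex of the two partners at B3LYP-D3(BJ)/def2-SVP in the gas phase. Beside it the calculation places a barrier of 17.2 kcal/mol in electronic energy above the complex of the two partners at ωB97M-V/def2-TZVP//B3LYP-D3(BJ)/def2-SVP in the gas phase.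

Where on the stretch does the transition state lie? The transition state lies at 49% of the stretch of the path in which the bonds change. How far have N4-C8 and N2-C7 come at that transition state? The two forming bonds have made 37% of their change in bond order at the transition state, on average: by that measure (under 40% early, over 60% late) it is early; where it lies on the way, in per cent of the stretch, is another measure.

Next we turn again to N4 with C8 and N2 with C7, and at 50% of the stretch of the path in which the bonds change the electronic energy at B3LYP-D3(BJ)/def2-SVP in the gas phase is 14.8 kcal/mol above the complex of the two partners, with N4-C8 at 2.09 Å (bond order 0.41), N2-C7 at 2.16 Å (0.37). At 50% of that stretch the path is not yet at its end: the energy there lies 43.8 kcal/mol above the minimum at the product end of the path. The calculation gives a reaction energy in electronic energy between the minima at the two ends of the path at B3LYP-D3(BJ)/def2-SVP in the gas phase that comes to -29.0 kcal/mol.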